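`CS[c:8]1o[cH:2][cH:1][cH:7]1.c1csc([CH:5]=[O:4])c1>>CS[C@:8]12O[C@H:2]([CH:1]=[CH:7]1)[C@H:5](c1cccs1)[O:4]2`

`CO[c:8]1o[cH:2][cH:1][cH:7]1.c1csc([CH:5]=[O:4])c1>>CO[C@@:8]12O[C@@H:2]([CH:1]=[CH:7]1)[C@@H:5](c1cccs1)[O:4]2`

Taken from left to right as drawn, the one reaction is a hetero-Diels-Alder reaction of a diene with a heterodienophile and so is the other.

Same in both reactions: the left-hand side holds an aldehyde on a thiophene ring, with aldehyde carbon C5 and oxygen O4, plus a furan with one substituent, on C8. The furan ring runs C8, C7, C1, C2 and the ring oxygen. The right-hand side is one bicyclic molecule. Its six-membered ring runs C8, C7, C1, C2, C5, O4, and the furan oxygen bridges C8 and C2.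

Two bonds are new on the right: C2-C5 and C8-O4. No pair of bonded atoms comes apart. C5-O4 drops to a single bond, C2-C1 drops to a single bond, C7-C8 drops to a single bond, and C1-C7 rises to a double bond.

The one change is the group on C8: the methylthio member has a methylthio group there, attached through sulfur, and the methoxy member has a methoxy group, attached through oxygen. On the left-hand side, C8 carrying this group is a furan carbon, bonded to the ring oxygen and double-bonded to C7. On the right-hand side the group is on C8 again, now a bridgehead that also holds O4. So it sits right on an atom of the new C8-O4 bond, and C2-C5 lies further off.

Right-hand side less left-hand side, taken between the separate, relaxed molecules of the two sides: that is either member's reaction energy; two reaction energies within 1.0 kcal/mol of each other are too close to call; otherwise the more negative one is named as the lower; the four reaction energies are electronic energies, computed for the gas phase; structures are not part of the comparison: reactants and products are those optimised at B3LYP-D3(BJ)/def2-SVP for both levels.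

At B3LYP-D3(BJ)/def2-SVP the reaction energy of the methylthio member is 9.9 kcal/mol and that of the methoxy member 3.2 kcal/mol; the difference comes to 6.7 kcal/mol, and the lower value belongs to the methoxy member.

For the reaction energy at B3LYP-D3(BJ)/def2-TZVP the calculation returns 15.3 kcal/mol for the methylthio member and 8.4 kcal/mol for the methoxy member, so that the methoxy member lies 6.9 kcal/mol lower.

Subtracting the methylthio member's reaction energy from the methoxy member's gives the energy of a formal exchange: the methoxy member's reaction forwards, the methylthio member's backwards.

Putting B3LYP-D3(BJ)/def2-TZVP in place of B3LYP-D3(BJ)/def2-SVP shifts the methylthio member's reaction energy by +5.4 kcal/mol and the methoxy member's by +5.2 kcal/mol; the difference was -6.7 kcal/mol and becomes -6.9 kcal/mol: a change of 0.2 kcal/mol.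

Within the class (527 counted pairs from 530 reactions), a reaction energy shifts by 6.7 kcal/mol in the median, a difference by 0.4 kcal/mol (sizes only); eight in ten differences change by 1.0 kcal/mol at most; 381 pairs can be ranked at B3LYP-D3(BJ)/def2-SVP, and at B3LYP-D3(BJ)/def2-TZVP the ranking is unchanged in 360, reversed in 2 and lost, as too close, in 19; that count includes this pair.

If the pair is a new one of this class, the difference at B3LYP-D3(BJ)/def2-SVP serves as the estimate at B3LYP-D3(BJ)/def2-TZVP, to within 1.0 kcal/mol eight times out of ten; the lower member stays the lower in 360 of 381 pairs that can be ranked; one reaction energy alone shifts by 6.7 kcal/mol in the median, at least double the 0.4 kcal/mol of a difference; the accuracy of either level is not what these counts test.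

Held against that rule, this pair's difference changes by 0.2 kcal/mol, within the rule's 1.0 kcal/mol; the ranking is the same both times: the methoxy member lies lower at B3LYP-D3(BJ)/def2-SVP and at B3LYP-D3(BJ)/def2-TZVP.

How often such an estimate holds was counted on some computed cases of the class; for further cases it may hold less often.

B3LYP-D3(BJ)/def2-TZVP puts the reaction energies too high: on the same geometries ωB97M-V/def2-TZVP gives +4.4 kcal/mol for the methylthio member and -2.4 kcal/mol for the methoxy member. Whether the step for the methoxy member is uphill or downhill therefore depends on the level.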